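At the reactant end of the path every bond stands as drawn on the left of `C/[N+:2]([O-:8])=[CH:3]/c1ccccc1Cl.FC(F)(F)OC[C:1]#[CH:7]>>C[N:2]1[O:8][C:1](COC(F)(F)F)=[CH:7][C@H:3]1c1ccccc1Cl`. The step drawn here, read from left to right, is a 1,3-dipolar cycloaddition of a nitrone to an alkyne. The discussion here is confined to this one step and to the atoms that the drawing labels.

The nitrone `C/[N+:2]([O-:8])=[CH:3]/c1ccccc1Cl` has N2 at its centre: this atom carries a methyl group, a formal positive charge and a single bond to O8, which holds the formal negative charge, and it is doubly bonded to C3. That carbon bears one hydrogen and an ortho-chlorophenyl ring. The alkyne `FC(F)(F)OC[C:1]#[CH:7]` has a triple bond between C1 and C7. C7 is the terminal carbon and bears one hydrogen; C1 bears a methylene group, and that methylene group is linked through an oxygen atom to a trifluoromethyl group.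

Two bonds form, C3-C7 and O8-C1. The drawing pairs the carbon end of the nitrone with the terminal alkyne carbon, and its oxygen end with the substituted alkyne carbon. The product `C[N:2]1[O:8][C:1](COC(F)(F)F)=[CH:7][C@H:3]1c1ccccc1Cl` contains a five-membered ring. Going round it, one meets N2, O8, C1, C7 and C3. In this ring, C3-N2 drops to a single bond, and C7 and C1 are joined by a double bond. C3 carries the aryl ring and is drawn as a stereocentre; the methyl group on N2 and the side chain on C1 lie outside the ring.

One convention covers the energies below: unless something else is named, barriers are counted from the complex of the two partners and given in electronic energy, in the gas phase, at B3LYP-D3(BJ)/def2-SVP. For the changing bonds, by bond order is meant the Wiberg bond order in the IAO basis. The path has a single stage.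

How long are C3-C7 and O8-C1 at a point partway along the stretch in which they change, and what is the energy there? In the calculation, 24% into the stretch of the path in which the bonds change, the electronic energy at B3LYP-D3(BJ)/def2-SVP in the gas phase stands at 14.0 kcal/mol above the complex of the two partners; C3-C7 is 2.39 Å long (bond order 0.14), O8-C1 is 2.30 Å long (0.14).

Where does the transition state lie? The transition state lies at 43% of the stretch of the path in which the bonds change.

How high does that saddle point stand? The calculation gives a 17.6 kcal/mol barrier at B3LYP-D3(BJ)/def2-SVP in the gas phase, in electronic energy, above the complex of the two partners. Beside it stands an 18.6 kcal/mol barrier at ωB97M-V/def2-TZVP//B3LYP-D3(BJ)/def2-SVP in the gas phase, in electronic energy, above the complex of the two partners.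

How far have the two forming bonds come at the transition state? Early or late is judged here by the bond orders: on average the two forming bonds have come 33% of their way at the transition state (early under 40%, late over 60%), which makes it early; the place on the way, in per cent of the stretch, is a second measure.

On the product side of the saddle point, the distances to read are again C3-C7 and O8-C1. On the computed path, 76% into the stretch of the path in which the bonds change, the electronic energy at B3LYP-D3(BJ)/def2-SVP in the gas phase stands at 1.8 kcal/mol below the complex of the two partners; C3-C7 is 1.73 Å long (bond order 0.82), O8-C1 is 1.75 Å long (0.73).

The point at 76% of that stretch is not the path's end: its energy stands 34.7 kcal/mol above the minimum at the product end of the path. The drawn step has a -36.5 kcal/mol reaction energy at B3LYP-D3(BJ)/def2-SVP in the gas phase, in electronic energy, between the minima at the two ends of the path.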